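In `C=[C:1]([N:7]=[CH2:9])[NH:3][C:2](=C)C>>C=[C:1]([N+:7](=[CH2:9])[C:2](=C)C)[NH-:3]`, the bond to be made is C2-N7 and the bond to be broken is N3-C2. Sorted by what happens to the bonds, this step stands with steps that start from one molecule, from two public data sets, recomputed at one level, in which likewise a carbon-nitrogen bond forms and a carbon-nitrogen bond breaks. The class takes in which changing bonds share an atom and leaves out all else in a structure; in size the members go up to 9 non-hydrogen atoms.

The reactant is a single open-chain molecule, drawn without formal charges. C1 is its central carbon: it carries a terminal methylene group through a carbon-carbon double bond and has single bonds to two nitrogens, N3 and N7. N7 bears no hydrogen and has a double bond to C9, a methylene end. N3 bears one hydrogen and links C1 to C2. C2 is an alkene carbon with a methyl group and a terminal methylene group, the two making up an isopropenyl group on N3. The nitrogen that gives up this group and the nitrogen that receives it are both attached to C1. The reacting atoms C2, N3 and N7 are therefore joined through C1 in the reactant, and the isopropenyl group is the only unit that changes its point of attachment.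

New in the product is the link from N7 to C2: N7 is now bonded to three carbons, C1, C2 and C9, and bears a formal positive charge. N3 is bonded to C1 as its only heavy-atom neighbour, still carries its hydrogen, and bears a formal negative charge.

B3LYP-D3(BJ)/def2-SVP for energies, geometries and harmonic frequencies alike, an ideal gas at 298.15 K and 1 atm; in this class one molecule passes through the saddle point, and barriers count from the minimum at the reactant end of the path. Three terms lead from the electronic barrier to the free energy of activation: zero-point energy, thermal enthalpy, and minus the temperature times the entropy, each as a change. This step's barrier goes from 67.9 kcal/mol in electronic energy to 65.6 kcal/mol in free energy: by -2.3 kcal/mol. 49 of this class's steps give a median correction of -1.8 kcal/mol; their middle four fifths span -3.2 kcal/mol to -1.0 kcal/mol; the step told here lies inside that range. On a further step of the class take 1.8 kcal/mol off the electronic barrier and keep a margin of 1.4 kcal/mol: that held in at least four of five counted steps. On this step the rule predicts 66.1 kcal/mol, the calculation finds 65.6 kcal/mol, 0.5 kcal/mol away, inside the margin.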